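`O=[C:2]=[CH2:6].C#C[C:5](N)([OH:7])[OH:3]`

The ring in which the bonds change has six atoms at the saddle point: C6, H3, O3, C5, O7 and C2. I read the step off the structures. `[CH2:6]=[C:2]=O` brings C2 and C6. `C#C[C:5](N)([OH:7])[OH:3]` brings C5, which carries O3 and O7, and H3 is bonded to O3. Two bonds form: C6-H3 and C2-O7. Two bonds break: H3-O3 and O7-C5. C5-O3 rises to a double bond. C6-C2 drops to a single bond. That leaves `CC(=O)O` and `C#CC(N)=O`. I commit to that reading.

Now the levels. The saddle point and the minima on both sides were optimised at B3LYP-D3(BJ)/def2-SVP. Every other level here is a single point on those geometries. So what does going to each of the other levels do to the barrier? And how high is the barrier at each one? I need a convention before I touch any energy. Unless something else is named, an energy here is an electronic energy at B3LYP-D3(BJ)/def2-SVP in the gas phase, and a barrier is counted from the separated molecules.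

I take the shifts before the barriers. I start with the dispersion term alone. In the calculation, at B3LYP-D3(BJ)/def2-SVP, in electronic energy, the D3(BJ) dispersion term lowers the barrier, counted from the separated molecules, by 5.2 kcal/mol. Now I leave the basis set of the geometry's own level as well. The first single point of that kind is clear: in electronic energy in the gas phase, the change from B3LYP-D3(BJ)/def2-SVP to M06-2X/def2-TZVP//B3LYP-D3(BJ)/def2-SVP raises the barrier, counted from the separated molecules, by 11.2 kcal/mol. One single point remains, and in it, in electronic energy in the gas phase, the change from B3LYP-D3(BJ)/def2-SVP to ωB97M-V/def2-TZVP//B3LYP-D3(BJ)/def2-SVP raises the barrier, counted from the separated molecules, by 9.4 kcal/mol.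

With the shifts written down, I turn to the barriers themselves, in that same order of levels. As computed, with the saddle point and the minima on both sides kept as optimised at B3LYP-D3(BJ)/def2-SVP, the barrier in electronic energy above the separated molecules in the gas phase comes to 15.4 kcal/mol at B3LYP-D3(BJ)/def2-SVP, 20.6 kcal/mol at B3LYP/def2-SVP, 26.6 kcal/mol at M06-2X/def2-TZVP and 24.7 kcal/mol at ωB97M-V/def2-TZVP.

One question is left, and it concerns the two sides of the step as separate molecules. What is the reaction energy at each level? I keep the order of levels and go through them one by one. The calculation arrives at a -47.2 kcal/mol reaction energy in electronic energy between the separate, relaxed molecules of the two sides at B3LYP-D3(BJ)/def2-SVP in the gas phase. Next stands a -47.8 kcal/mol reaction energy in electronic energy between the separate, relaxed molecules of the two sides at B3LYP/def2-SVP//B3LYP-D3(BJ)/def2-SVP in the gas phase. Then comes a -41.2 kcal/mol reaction energy in electronic energy between the separate, relaxed molecules of the two sides at M06-2X/def2-TZVP//B3LYP-D3(BJ)/def2-SVP in the gas phase. The last entry is a -42.6 kcal/mol reaction energy in electronic energy between the separate, relaxed molecules of the two sides at ωB97M-V/def2-TZVP//B3LYP-D3(BJ)/def2-SVP in the gas phase.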